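Which bonds are made and which are lost when butadiene and the fluorinated quinone react in the step `[CH2:6]=[CH:3][CH:5]=[CH2:7].O=C1C=CC(=O)[CH:4]=[C:1]1F>>O=C1C=CC(=O)[C@@H:4]2[CH2:7][CH:5]=[CH:3][CH2:6][C@:1]12F`?

As drawn, from left to right, this step is a Diels-Alder reaction.

C1 carries the fluorine atom and is bonded to a carbonyl carbon of the ring; C4 carries a hydrogen atom and is bonded to the other carbonyl carbon. C1 and C4 are joined by a double bond in a six-membered ring, and the ring's other carbon-carbon double bond lies between the two carbonyl carbons on the opposite side. The other reactant, butadiene, is an open chain of four carbons, running C6, C3, C5, C7, with double bonds at C6-C3 and C5-C7. C6 and C7 are its methylene ends, and C3 and C5 each hold one hydrogen atom. The product side is a single molecule, a bicyclic dione. Two bonds form: C6-C1 and C7-C4. C6-C3, C5-C7 and C1-C4 each drop to a single bond, and C3-C5 rises to a double bond. The new six-membered ring runs C1, C6, C3, C5, C7, C4 and shares C1-C4 with the ring that holds the carbonyl groups. C1 and C4 are both drawn as stereocentres.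

Each reaction energy is taken between the separate, relaxed molecules of the two sides; the comparison is of electronic energies in the gas phase; both levels are run on one set of geometries, from B3LYP-D3(BJ)/def2-SVP. For this step the calculation gives a reaction energy of -43.7 kcal/mol at M06-2X/def2-TZVP and of -46.2 kcal/mol at ωB97M-V/def2-TZVP: a shift of -2.5 kcal/mol. Among the 4,069 steps counted for this class, the median shift is -2.7 kcal/mol and eight of ten fall between -4.1 kcal/mol and -1.8 kcal/mol; this step is among those counted and lies inside that span. With a further step of this class in hand, the reaction energy at ωB97M-V/def2-TZVP is estimated as the one at M06-2X/def2-TZVP less 2.7 kcal/mol; 1.4 kcal/mol is the margin, that span's farthest reach from its median; such a margin covers the move from one level to the other and says nothing of the error left at the second. Applied to this step, the rule turns -43.7 kcal/mol into -46.4 kcal/mol (less 2.7 kcal/mol); the calculation at ωB97M-V/def2-TZVP has -46.2 kcal/mol, 0.2 kcal/mol away, inside the margin.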